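The bonds to name in `c1(OC)[c:2]c(OC[CH:3]=[CH2:8])c(cc1/C=C1/C(=O)N(C)/C(=N\c2cc(C(O)=O)ccc2)S1)Cl>>[C@@H:3]1([c:2]2c(c(cc(Cl)c2OC1)/C=C1/C(N(C)/C(=N\c2cc(ccc2)C(O)=O)S1)=O)OC)[CH2:8]` are C3-C2 and C8-C3. C3-C2 forms, and the drawing shows no bond that breaks. C8-C3 becomes single. The drawing shows a closure of a five-membered ring by an aryl radical onto an allyl group.

What sits at the reacting atoms? C2 is the ring carbon with no hydrogen drawn on it, flanked by the ring carbon bearing the methoxy group and the ring carbon bearing the allyl oxygen. C3 is the inner alkene carbon, joined to the methylene group that carries that oxygen. C8 is the methylene end, and it bears the radical in the product. The chlorine and the substituent with the sulfur-containing ring are bonded to other ring carbons.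

Two things must be known about the transition state: how far apart are C3 and C2, and has the alkene bond changed at all? The reference for the alkene is C8-C3 measuring 1.32 Å in the path's first minimum. The computed structure shows a C3-C2 separation of 2.27 Å at the saddle, with a C8-C3 separation of 1.35 Å in the transition state. Set beside these stand C3-C2 measuring 1.52 Å at the product end of the path and C8-C3 measuring 1.48 Å at the path's end.

How high, then, is this transition state? For the energies, counting starts at the minimum at the start of the path, with gas-phase electronic energy. The origin of both energies and geometries is OrbMol v2, which is a neural network potential. The step carries a barrier of 3.4 kcal/mol. And what is the energy balance of the step? The calculation reports a -31.1 kcal/mol reaction energy from one end of the path to the other. The barrier belongs to a single initial conformer. The potential approximates ωB97M-V with def2-TZVPD.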